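Look at the reactant, `C[C:2]([CH3:9])=[CH:5]N/[CH:1]=[N:3]/N`, and see what sits on the reacting atoms. C2 carries two methyl groups, and one of them is C9 with the hydrogen H9. C2 is doubly bonded to C5, and C5 bears a nitrogen that links it to C1. C1 in turn is doubly bonded to N3, which carries an amino group. With labels the step is `C[C:2](=[CH:5]N/[CH:1]=[N:3]/N)[CH3:9]>>C[C:2]([CH:5]1N[CH:1]1[NH:3]N)=[CH2:9]`.

Which bonds must change? C1-C5 forms, N3-H9 forms, and C9-H9 breaks. C2-C5 drops to a single bond, C9-C2 rises to a double bond, and C1-N3 drops to a single bond. C5 and C1 are already joined through the nitrogen between them, so the product `C=C(C)C1NC1NN` holds a ring of three atoms. The reacting atoms at the transition state form a ring of six atoms.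

What would you expect from the drawing alone? A forecaster who saw only the structures expected a costly step. The forecaster reasoned that a small ring has to be built while a carbon-hydrogen link is given up, and it thought that the groups on N3 and C2 would offset little of that cost. The forecaster pictured the carbon-carbon closure as the opening move, and it reasoned that positive character on N3 should then pull H9 off the methyl group, but it mistook the polarity: attack of the alkene on C1 would give N3 negative, basic character. The forecaster argued that the hydrogen shift would finish only once the ring had largely closed, so it expected a transition state close to the product in character. The forecaster concluded that such an uneven course would look like two stages through one saddle.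

Now walk along the path with me. Two conventions come with us. For energies, unless something else is named, an energy here is an electronic energy at B3LYP-D3(BJ)/def2-SVP in the gas phase, and a barrier is counted from the minimum at the reactant end of the path. For the bonds, by bond order is meant the Wiberg bond order in the IAO basis.

Where do the atoms stand at the start of the stretch? Watch the gap between the two carbons and the place of H9 between its two partners: 2% into the stretch of the path in which the bonds change, the electronic energy at B3LYP-D3(BJ)/def2-SVP in the gas phase stands at 23.9 kcal/mol above the minimum at the reactant end of the path; C1-C5 is 2.18 Å long (bond order 0.05), N3-H9 is 1.95 Å long (0.04), C9-H9 is 1.12 Å long (0.89).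

Next, keep your eye on H9 and ask which neighbour holds it near the top of the profile. There, 49% into that stretch the energy stands at 52.5 kcal/mol; C1-C5 is 2.01 Å long (bond order 0.36), N3-H9 is 1.13 Å long (0.65), C9-H9 is 1.64 Å long (0.23).

How high is the top? For the path itself the calculation gives a barrier of 52.5 kcal/mol in electronic energy above the minimum at the reactant end of the path at B3LYP-D3(BJ)/def2-SVP in the gas phase. A single-point refinement on the same geometries yields a barrier of 52.5 kcal/mol in electronic energy above the minimum at the reactant end of the path at ωB97M-V/def2-TZVP//B3LYP-D3(BJ)/def2-SVP in the gas phase. On the height, then: the blind forecast of 45.0 kcal/mol for the barrier in electronic energy above the minimum at the reactant end of the path at B3LYP-D3(BJ)/def2-SVP in the gas phase was 7.5 kcal/mol too low.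

Where along the bond changes does the saddle lie? The transition state lies at 47% of the stretch of the path in which the bonds change. The blind forecast that the transition state would be late does not hold: judged by how far the bond changes have come, the transition state is central.

What about the sequence of ring closure and hydrogen shift? As to that question, the forecast that C1-C5 would change before N3-H9 along the path has the numbers leaning against it: they put N3-H9 ahead near the top of the profile, though not by enough on every measure for a firm call.

And how is the path divided? Regarding its shape, the forecast that the path would run in two stages does not hold: along the path the bonds change in one stage.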